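The bonds to be made and broken are read from the drawing: `O=C1CC[N+:4](=[CH2:1])[N-:8]1.CCCC[C:6]#[CH:2]>>CCCC[C:6]1=[CH:2][N:8]2C(=O)CC[N:4]2[CH2:1]1`. The step drawn here, read from left to right, is a 1,3-dipolar cycloaddition of an azomethine imine to an alkyne. Two bonds have to be made, C1-C6 and N8-C2, and none has to be broken outright: C1-N4 drops to a single bond, and the C6-C2 triple bond becomes a double bond. Two molecules stand on the left. One, `[CH2:1]=[N+:4]1CCC(=O)[N-:8]1`, is a five-membered ring of N4, N8, a carbonyl carbon and two methylene carbons. N8 carries the formal negative charge and is bonded to N4 and to the carbonyl carbon. N4 carries the formal positive charge and holds C1 outside the ring by a double bond; C1 is a methylene end with two hydrogens. The other, `[CH:2]#[C:6]CCCC`, is a terminal alkyne: C2 bears one hydrogen, and C6 bears an unbranched butyl chain. One molecule stands on the right, `CCCC[C:6]1=[CH:2][N:8]2C(=O)CC[N:4]2[CH2:1]1`, and it has neither formal charge. Its new five-membered ring runs through C1, C6, C2, N8 and N4, and it shares N4 and N8 with the ring that holds the carbonyl group. All energies are electronic energies in the gas phase; the two levels differ in how the energy is computed, not in the structures: the geometries are those of B3LYP-D3(BJ)/def2-SVP; by reaction energy is meant the difference between the separate, relaxed molecules of the two sides. This step's reaction energy is -60.3 kcal/mol at B3LYP-D3(BJ)/def2-SVP and -50.8 kcal/mol at B3LYP-D3(BJ)/def2-TZVP: a shift of +9.5 kcal/mol. Among the 448 steps counted for this class, the shift has its median at +9.2 kcal/mol; +8.2 kcal/mol to +10.2 kcal/mol holds eight of ten; this step, one of those counted, lies inside that span. For a further step in this class, the class's rule gives that step's reaction energy at B3LYP-D3(BJ)/def2-TZVP as the one at B3LYP-D3(BJ)/def2-SVP plus 9.2 kcal/mol; 1.0 kcal/mol is the margin, as far as that span reaches from the median; what the margin covers is the shift's spread among the counted steps, not the error of either level. For this step the rule yields -60.3 kcal/mol plus 9.2 kcal/mol, that is -51.1 kcal/mol, where B3LYP-D3(BJ)/def2-TZVP gives -50.8 kcal/mol, 0.3 kcal/mol away, inside the margin; taken over unchanged, the value at B3LYP-D3(BJ)/def2-SVP would lie 9.5 kcal/mol from the one at B3LYP-D3(BJ)/def2-TZVP.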